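`C[C:9]#[N+:7][S-:6].C[C:3]1=[CH:4]CCCC1=O`

C3 carries a methyl group and stands next to the ring carbonyl, while C4 carries one hydrogen. In the other molecule, C9 carries a methyl group, N7 bears a formal positive charge and the terminal S6 a formal negative one. The reaction as drawn is `C[C:9]#[N+:7][S-:6].C[C:3]1=[CH:4]CCCC1=O>>C[C:9]1=[N:7][S:6][C@:3]2(C)C(=O)CCC[C@H:4]12`. C9-C4 and S6-C3 are new bonds, C9-N7 drops from a triple to a double bond, and C4-C3 drops to a single bond. The product holds a new five-membered ring fused to the six-membered ring.

The step drawn here, read from left to right, is a 1,3-dipolar cycloaddition of a nitrile sulfide to an alkene.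

What would one expect from these structures? The forecaster reasoned that the dipole should react easily, with a small frontier gap. It expected the carbonyl on the alkene to narrow that gap further. It expected C3 to resist, with a quaternary centre forming there and the conjugation with the carbonyl being lost. The forecaster judged that these opposing effects would balance in the barrier.

And the energy of reaction? The forecaster reasoned that pi bonds would be traded for sigma bonds and that the unstable dipole would be consumed. Such a trade should release energy. It expected the carbon-sulfur bond and the new quaternary centre to temper that release.

How high is the barrier? Barriers are counted from the separated molecules; unless something else is named they are given in electronic energy, in the gas phase, at ωB97M-V/def2-TZVP//B3LYP-D3(BJ)/def2-SVP. The calculation arrives at a barrier of 9.1 kcal/mol in electronic energy above the separated molecules at ωB97M-V/def2-TZVP//B3LYP-D3(BJ)/def2-SVP in the gas phase. The blind forecast of 15.0 kcal/mol for the barrier in electronic energy above the separated molecules at ωB97M-V/def2-TZVP//B3LYP-D3(BJ)/def2-SVP in the gas phase was 5.9 kcal/mol too high.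

What does the kind of energy do to that number? Zero-point energy is the vibrational energy that a molecule keeps even in its lowest state. Including it brings a barrier of 10.0 kcal/mol in electronic energy with zero-point energy above the separated molecules at ωB97M-V/def2-TZVP//B3LYP-D3(BJ)/def2-SVP in the gas phase. Enthalpy comes next, with a barrier of 9.5 kcal/mol in enthalpy above the separated molecules at ωB97M-V/def2-TZVP//B3LYP-D3(BJ)/def2-SVP in the gas phase. Free energy then gives a barrier of 22.0 kcal/mol in free energy (harmonic, 1 atm) above the separated molecules at ωB97M-V/def2-TZVP//B3LYP-D3(BJ)/def2-SVP in the gas phase. The treatment of the low modes yields a barrier of 22.4 kcal/mol in free energy (low modes after Grimme, 1 atm) above the separated molecules at ωB97M-V/def2-TZVP//B3LYP-D3(BJ)/def2-SVP in the gas phase. The standard state comes last, and the harmonic treatment stands at a barrier of 20.1 kcal/mol in free energy (harmonic, 1 M) above the separated molecules at ωB97M-V/def2-TZVP//B3LYP-D3(BJ)/def2-SVP in the gas phase. The same standard state with the low modes treated apart yields a barrier of 20.5 kcal/mol in free energy (low modes after Grimme, 1 M) above the separated molecules at ωB97M-V/def2-TZVP//B3LYP-D3(BJ)/def2-SVP in the gas phase.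

From where is the climb counted? The electronic energy shows a barrier of 13.8 kcal/mol in electronic energy above the complex of the two partners at ωB97M-V/def2-TZVP//B3LYP-D3(BJ)/def2-SVP in the gas phase. Free energy from the same complex shows a barrier of 16.9 kcal/mol in free energy (harmonic, 1 atm) above the complex of the two partners at ωB97M-V/def2-TZVP//B3LYP-D3(BJ)/def2-SVP in the gas phase.

Where does the step lead? The path has a reaction energy of -30.5 kcal/mol in electronic energy between the minima at the two ends of the path at B3LYP-D3(BJ)/def2-SVP in the gas phase. It also has a reaction energy of -40.2 kcal/mol in electronic energy between the minima at the two ends of the path at ωB97M-V/def2-TZVP//B3LYP-D3(BJ)/def2-SVP in the gas phase. The two sides show a reaction energy of -45.6 kcal/mol in electronic energy between the separate, relaxed molecules of the two sides at ωB97M-V/def2-TZVP//B3LYP-D3(BJ)/def2-SVP in the gas phase. The blind forecast of -40.0 kcal/mol for the reaction energy in electronic energy between the separate, relaxed molecules of the two sides at ωB97M-V/def2-TZVP//B3LYP-D3(BJ)/def2-SVP in the gas phase was 5.6 kcal/mol too high.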